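In `C[N-:7][N+:8]#[C:2]C(F)(F)F` a methyl group sits on N7, which carries the formal negative charge, and a trifluoromethyl group sits on C2, which is triply bonded to N8, the atom with the formal positive charge. In `CC[C:9](C)=[CH2:6]` C6 is a methylene end, doubly bonded to C9, and C9 bears a methyl group and an ethyl group. The product side is the single molecule `CC[C@:9]1(C)[N:7](C)[N:8]=[C:2](C(F)(F)F)[CH2:6]1`. As drawn, from left to right, this step is a 1,3-dipolar cycloaddition of a nitrile imine to an alkene. Two bonds form: C2-C6 joins the carbon bearing the trifluoromethyl group to the methylene end of the alkene, and N7-C9 joins the nitrogen bearing the methyl group to the alkene carbon with the methyl and ethyl groups. These new bonds close a five-membered ring of C2, C6, C9, N7 and N8. No atom leaves either molecule, and no bond between two atoms is gone. C6-C9 drops to a single bond. C2-N8, triple in the nitrile imine, is drawn as a double bond in the product, the one double bond of the ring. The formal charges on N7 and N8 are gone. C9 is a stereocentre, drawn with one configuration. Electronic energies in the gas phase are used throughout; each reaction energy is taken between the separate, relaxed molecules of the two sides; the two levels differ in how the energy is computed, not in the structures: the geometries are those of B3LYP-D3(BJ)/def2-SVP. From B3LYP/def2-SVP to B3LYP-D3(BJ)/def2-SVP this step's reaction energy goes from -61.7 kcal/mol to -70.9 kcal/mol; that is a shift of -9.2 kcal/mol. In this class, with 323 steps counted, the shift has a median of -7.1 kcal/mol, eight of ten from -9.2 kcal/mol to -5.6 kcal/mol; this step is among those counted and lies at the lower end of that span. For a further step in this class, take 7.1 kcal/mol off its reaction energy at B3LYP/def2-SVP to estimate the one at B3LYP-D3(BJ)/def2-SVP, allowing 2.1 kcal/mol, that span's farthest reach from its median; the margin tells how well the one level can stand in for the other in this class, not how accurate either is. On this step: -61.7 kcal/mol less 7.1 kcal/mol gives -68.8 kcal/mol, against -70.9 kcal/mol at B3LYP-D3(BJ)/def2-SVP; the difference, 2.1 kcal/mol, is inside the margin.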